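Look first at the reacting atoms in `F[C:7]F.C[C:3](C)=[CH:4]Br>>C[C:3]1(C)[C:7](F)(F)[C@H:4]1Br`: C7 carries two fluorines and nothing else, C3 carries two methyl groups, and C4 carries a bromine and a hydrogen. As drawn, from left to right, this step is an addition of a singlet carbene to an alkene (cyclopropanation). C7-C3 and C7-C4 form in this step, and C3-C4 drops to a single bond. The drawn product holds a three-membered ring, with the two fluorines on one ring carbon, the two methyl groups on the next and the bromine on the third.

A careful reader stops at the word barrier before accepting any figure for this step. What has to be known? Which kind of energy is quoted, by which method, and from which zero? How much does the figure depend on each answer?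

A convention has to be fixed: the level is ωB97M-V/def2-TZVP//B3LYP-D3(BJ)/def2-SVP in the gas phase and the energies are given in electronic energy, unless something else is named; a barrier is counted from the separated molecules. Under that convention the saddle point carries a barrier of 10.1 kcal/mol above the separated molecules, in electronic energy at ωB97M-V/def2-TZVP//B3LYP-D3(BJ)/def2-SVP in the gas phase.

What else can serve as a zero? The two partners also form a complex, the minimum at the reactant end of the path. The climb to the same saddle point comes out as a barrier of 12.9 kcal/mol above the complex of the two partners, in electronic energy at ωB97M-V/def2-TZVP//B3LYP-D3(BJ)/def2-SVP in the gas phase. How far apart do the two zeros lie with the method that supplied the geometries? Counted from the complex of the two partners the barrier in electronic energy at B3LYP-D3(BJ)/def2-SVP in the gas phase is 5.0 kcal/mol higher than counted from the separated molecules. One caution: in a basis of this size each partner borrows the other's basis functions once the two are close, which lowers the complex and the transition state by a few kcal/mol against the separated molecules (basis-set superposition).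

Next question: what does a change of method do to the figure? Keeping the structures of the saddle point and of the minima on both sides as B3LYP-D3(BJ)/def2-SVP gave them, the barrier in electronic energy above the separated molecules in the gas phase is 2.3 kcal/mol at B3LYP-D3(BJ)/def2-SVP, 5.2 kcal/mol at M06-2X/6-31G(d), 10.3 kcal/mol at ωB97X-D/def2-TZVP and 10.1 kcal/mol at ωB97M-V/def2-TZVP. How large is each shift against the method behind the geometries? Set against B3LYP-D3(BJ)/def2-SVP, M06-2X/6-31G(d)//B3LYP-D3(BJ)/def2-SVP raises the barrier, counted from the separated molecules, by 2.9 kcal/mol, both in electronic energy in the gas phase. In the same comparison, set against B3LYP-D3(BJ)/def2-SVP, ωB97X-D/def2-TZVP//B3LYP-D3(BJ)/def2-SVP raises the barrier, counted from the separated molecules, by 8.0 kcal/mol, both in electronic energy in the gas phase.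

That leaves the question of where the step leads. The path ends with a -43.7 kcal/mol reaction energy between the minima at the two ends of the path, in electronic energy at ωB97M-V/def2-TZVP//B3LYP-D3(BJ)/def2-SVP in the gas phase. The same path also carries a -46.8 kcal/mol reaction energy between the minima at the two ends of the path, in electronic energy at B3LYP-D3(BJ)/def2-SVP in the gas phase.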